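`COc1cccc(-[n:4]2[n:7][c:1](C)[o:2][c:5]2=O)c1`

The drawing puts a methyl group on C1, a carbonyl oxygen on C5 and a benzene ring on N4: `COc1cccc(-[n:4]2[n:7][c:1](C)[o:2][c:5]2=O)c1>>COc1cccc([N-:4][N+:7]#[C:1]C)c1.O=[C:5]=[O:2]`. As drawn, from left to right, this step is a loss of carbon dioxide from a 1,3,4-oxadiazol-2(3H)-one to a nitrile imine. That benzene ring also carries a methoxy group, meta to N4. The left side is a single molecule, built around a five-membered ring of two nitrogens, two carbons and one oxygen. Within that ring, N4 is bonded to N7 and C5, O2 is bonded to C1 and C5, and C1-N7 is drawn as a double bond. The right side holds two molecules. One is the open chain `C[C:1]#[N+:7][N-:4]c1cccc(OC)c1`, which runs from the benzene ring through N4 and N7 to C1. It carries a negative formal charge on N4 and a positive one on N7, and these cancel to give a neutral molecule. The other is carbon dioxide, `O=[C:5]=[O:2]`, made up of C5, O2 and the carbonyl oxygen, the first two of them taken from the ring. Two bonds break: C1-O2 and N4-C5. Their loss cuts the ring in two places. No bond forms between atoms that were apart on the left. C5-O2 rises to a double bond, and C1-N7 is a triple bond on the right. On the left, C1 has three partners: N7, O2 and the methyl carbon. On the right it has two, N7 and the methyl carbon. N4 keeps two neighbours on the right, the benzene ring and N7, and C5 has two oxygens as its partners.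

Both levels are run on one set of geometries, from B3LYP-D3(BJ)/def2-SVP; electronic energies in the gas phase are used throughout; by reaction energy is meant the difference between the separate, relaxed molecules of the two sides. The reaction energy of this step is 46.9 kcal/mol at M06-2X/def2-TZVP, 49.8 kcal/mol at ωB97M-V/def2-TZVP, a shift of +2.9 kcal/mol. Over 111 counted steps of this class, shifts run from +1.6 kcal/mol to +3.8 kcal/mol in eight cases of ten, with a median of +2.5 kcal/mol; this step is among those counted and lies inside that span. For a further step in this class, the reaction energy at ωB97M-V/def2-TZVP is estimated as the one at M06-2X/def2-TZVP plus 2.5 kcal/mol, allowing 1.3 kcal/mol, as far as that span reaches from the median; the margin tells how well the one level can stand in for the other in this class, not how accurate either is. This step by the rule: 46.9 kcal/mol plus 2.5 kcal/mol comes to 49.4 kcal/mol; the calculation at ωB97M-V/def2-TZVP has 49.8 kcal/mol, a gap of 0.4 kcal/mol, inside the margin.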